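The problem as it is set: take `C=[N:3][CH:2]=C.N#[C:1][NH:9]N>>C=[N:3][C:1]#N.C=[CH:2][NH:9]N`. How high is the barrier of this step, and what is its reaction energy? The convention for the answer: energies are given in electronic energy at B3LYP-D3/TZVP in the gas phase, unless something else is named, and a barrier is counted from the separate reactants, each as the data set optimised it on its own. Bond orders and charges are ours, at B3LYP-D3(BJ)/def2-SVP on the geometries of the RGD1 data set; the energies are that set's own, at B3LYP-D3/TZVP; the set assigned the saddle point to this reaction with a trained classifier, and it reports no path followed from it at a DFT level.

I read the structures. One reactant is `C=[CH:2][N:3]=C`. In it N3 carries a methylene group by a double bond and is singly bonded to C2, a vinyl carbon. The other reactant is `N#[C:1][NH:9]N`. In it N9 carries a hydrogen, an amino group and the cyano carbon C1. On the product side I find `C=[N:3][C:1]#N` and `C=[CH:2][NH:9]N`. The cyano group now sits on N3. The vinyl group now sits on N9.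

I count the bonds. N9-C2 forms. C1-N3 forms. C2-N3 breaks. N9-C1 breaks. That makes four changing bonds, two made and two lost. The four reacting atoms, N3, C1, N9 and C2, close a ring of four atoms at the saddle point. No hydrogen changes its place. I commit to a four-centre exchange.

Now I ask what a solver would say before any number. The forecaster reasoned that an exchange of two single bonds in so small a ring should be costly, because the four orbitals could not all overlap well at once. It thought that both old bonds would have to be weakened before the new ones pay back. The forecaster judged the lone pair on N3 and the cyano carbon C1 to be a good match, so it expected C1-N3 to be the easier contact and the tighter of the two new ones. The forecaster pictured C2 as a vinyl carbon poorly set up to take a nucleophile, so it expected N9-C2 to be the wider contact. On those reasons it guessed a high barrier.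

How high is it? The calculation gives a 70.6 kcal/mol barrier in electronic energy at B3LYP-D3/TZVP in the gas phase (above the separate reactants, each as the data set optimised it on its own). On the barrier: the blind forecast of 52.0 kcal/mol for the barrier in electronic energy at B3LYP-D3/TZVP in the gas phase (above the separate reactants, each as the data set optimised it on its own) came out 18.6 kcal/mol too low.

What about the other direction and the balance of the two sides? The calculation gives a 68.7 kcal/mol reverse barrier in electronic energy at B3LYP-D3/TZVP in the gas phase (above the separate products, each as the data set optimised it on its own). It also gives a reaction energy in electronic energy at B3LYP-D3/TZVP in the gas phase (between the molecules of the two sides, each as the data set optimised it on its own) that comes to 1.8 kcal/mol.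

Next question: what does the ring look like at the saddle point? The calculation puts the four distances at 1.67 Å for N9-C2 and 1.46 Å for C1-N3 and 1.68 Å for C2-N3 and 1.63 Å for N9-C1 at the transition state. On the contact of N9 with the vinyl carbon: the forecast of 2.05 Å for N9-C2 came out 0.38 Å too long. On the contact of N3 with the cyano carbon: the forecast of 1.85 Å for C1-N3 came out 0.39 Å too long.

Distances alone do not tell me how much bond there is. I need bond orders, and I note what they mean here: the charges are IAO charges and the bond orders are of Wiberg's kind, in the IAO basis, at B3LYP-D3(BJ)/def2-SVP on the data set's geometries. For the two new bonds, the bond order of C1-N3 at the transition state, 0.89, is larger than that of N9-C2, 0.68. For the two old bonds, the bond order of C2-N3 at the transition state, 0.64, and that of N9-C1, 0.65, are about the same.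

How far has each bond come? On the new bonds: N9-C2 has made 59% of its change in bond order at the transition state, and C1-N3 has made 74% of its change in bond order. On the old bonds: C2-N3 has made 43% of its change in bond order, and N9-C1 has made 46% of its change in bond order. For the pair that meets at N3: at the transition state, C1-N3 is further along than C2-N3. For the two breaking bonds: N9-C1 and C2-N3 are about equally far along at the transition state.

Where does that place the saddle point between the two sides? On average, the four forming and breaking bonds have made 56% of their change in bond order on average at the transition state. This is a central transition state.

One last check: is there much charge on the ring atoms? The calculation finds 0.16 e on C1 at the transition state and -0.14 e on N9. On the other two ring atoms it finds 0.03 e on C2 and -0.07 e on N3.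

I have what was asked.

In short: a barrier of 70.6 kcal/mol in electronic energy at B3LYP-D3/TZVP in the gas phase (above the separate reactants, each as the data set optimised it on its own); a reaction energy of 1.8 kcal/mol in electronic energy at B3LYP-D3/TZVP in the gas phase (between the molecules of the two sides, each as the data set optimised it on its own).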